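`C[N:5](C[CH:6]=[CH2:2])[C:8](=O)O`

The bonds to make and break run between N5, C6, C2 and C8 in `C[N:5](C[CH:6]=[CH2:2])[C:8](=O)O>>C[N:5]1C[CH:6]1[CH2:2][C:8](=O)O`. In this step a carbon-carbon bond forms, a carbon-nitrogen bond forms, a carbon-nitrogen bond breaks and a carbon-carbon double bond becomes a single bond; the steps of its class, steps that start from one molecule, taken from two public data sets and computed anew, all share this pattern of bonds between the same elements. The class takes in which changing bonds share an atom and leaves out all else in a structure; in size the members go up to 10 non-hydrogen atoms. The reactant is a neutral carbamic acid. Its nitrogen, N5, carries a methyl group, an allyl chain and the carboxyl carbon C8, which bears a carbonyl oxygen and a hydroxyl group. In the allyl chain, a methylene group links N5 to C6. C6 bears one hydrogen and is double-bonded to C2, the terminal methylene carbon, which bears two hydrogens and no other substituent. In this step, N5-C8 breaks and C8-C2 forms, moving the carboxyl group from the nitrogen to the far end of the alkene. N5-C6 forms as well, and C6-C2 drops to a single bond. At the saddle point, the reacting atoms N5, C6, C2 and C8 form a ring of four atoms. The product is a neutral aziridine, and its new three-membered ring consists of N5, C6 and the chain's methylene group. N5 now bears two ring bonds and the methyl group, with no carbonyl carbon attached. C6 bears a ring bond to N5 and the side chain through C2, now a methylene group bonded to the carboxyl carbon C8. Barriers from the minimum at the reactant end of the path, in electronic energy, in the gas phase, on geometries optimised at B3LYP-D3(BJ)/def2-SVP. -1.5 kcal/mol: by so much this step's barrier moves from B3LYP-D3(BJ)/def2-SVP, 75.5 kcal/mol, to ωB97M-V/def2-TZVP, 74.0 kcal/mol. Among the 182 steps of its class computed alike the median move is -1.7 kcal/mol; between -3.8 kcal/mol and +2.4 kcal/mol lie eight of ten: this step lies inside that span. The class moves by -1.7 kcal/mol in the median, by less than its allowance; on a single step the median may help or not; what carries over to a next step computed alike is the barrier at B3LYP-D3(BJ)/def2-SVP plus the class's median, with an allowance of 4.1 kcal/mol, as an estimate of the barrier at ωB97M-V/def2-TZVP: in the class itself that held for eight of ten or more of the steps. Taken as it is, this step's barrier at B3LYP-D3(BJ)/def2-SVP misses the one at ωB97M-V/def2-TZVP by 1.5 kcal/mol; the sum with the median, 73.8 kcal/mol, is 0.2 kcal/mol off, within the allowance. The 182 steps counted include this step.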